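The forecaster thought of a fragmentation on seeing `[O:8]=[C:4]1[NH:9][CH:6]=[CH:2][CH2:1]1` next to `[CH:6]#[CH:2]` and `[H]/[N:9]=[C:4]1\[O:8][CH2:1]1`. What the drawings show is this. A ring of five atoms comes apart into two molecules. C1-C2 breaks and C6-N9 breaks, which sets the two-carbon unit free. O8-C1 forms, so O8, C4 and C1 make a ring of three atoms, with N9 outside that ring and still carrying its hydrogen. The reacting atoms C1, C2, C6, N9, C4 and O8 form a ring of six atoms at the saddle point.

The forecaster reasoned that the reactant is a comfortable molecule, with an intact amide and a carbon-carbon double bond next to the nitrogen. It reasoned that the products give up the amide, turn an alkene into an alkyne and put the oxygen into a small ring with a double bond pointing out of it. The forecaster concluded that the step should cost a great deal of energy overall. It argued that two sigma bonds are lost while only one weak bond is made, and that no substituent on the reacting atoms would help. From this the forecaster expected a barrier to go with so costly a reaction. It also expected a transition state lying toward the products, with the breaking C6-N9 contact stretched and the new O8-C1 contact already fairly close.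

Now the geometry. At the saddle point the calculation gives 1.99 Å for O8-C1 and 2.05 Å for C1-C2 and 2.58 Å for C6-N9 at the transition state. For reference, the ring starts with a C6-N9 distance of 1.40 Å at the reactant end of the path and a C1-C2 distance of 1.51 Å, and the small ring ends with an O8-C1 distance of 1.50 Å at the product end of the path.

How far has each bond gone? A note on terms for later: by bond order is meant the Wiberg bond order in the IAO basis, by charge the IAO charge, at B3LYP-D3(BJ)/def2-SVP. In the calculation C6-N9 stands at 93% of its change in bond order at the transition state, while C1-C2 stands at 66% of its change in bond order. On the oxygen side, O8-C1 stands at 44% of its change in bond order. As for the sequence, along the path C6-N9 changes before O8-C1, and along the path the bonds change in one stage. The calculation also finds C2-C6 with a bond order of 2.60 at the transition state and C4-N9 with a bond order of 1.70. The nitrogen charge is worth writing down too: the calculation has N9 with a charge of -0.31 e at the reactant end of the path and N9 with a charge of -0.56 e at the transition state.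

The saddle point has a single imaginary frequency of 538i cm-1. Which stretch carries that motion? According to the calculation, C1-C2 makes up 65% of the stretching of the three forming and breaking bonds in the imaginary mode, and C6-N9 makes up 8% of the stretching of the three forming and breaking bonds in the imaginary mode.

Then the energies. Convention for these notes: energies are given in electronic energy at ωB97M-V/def2-TZVP//B3LYP-D3(BJ)/def2-SVP in the gas phase, unless something else is named, and a barrier is counted from the minimum at the reactant end of the path. The calculation gives a barrier of 124.1 kcal/mol in electronic energy above the minimum at the reactant end of the path at ωB97M-V/def2-TZVP//B3LYP-D3(BJ)/def2-SVP in the gas phase. For the whole step it gives a reaction energy of 92.1 kcal/mol in electronic energy between the minima at the two ends of the path at ωB97M-V/def2-TZVP//B3LYP-D3(BJ)/def2-SVP in the gas phase. A check across functionals for my own peace of mind: on this one geometry the barrier in electronic energy above the minimum at the reactant end of the path in the gas phase comes to 125.0 kcal/mol at B3LYP-D3(BJ)/def2-SVP, 124.3 kcal/mol at M06-2X/def2-TZVP and 124.1 kcal/mol at ωB97M-V/def2-TZVP.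

Verdicts, item by item. On the height: the blind forecast of 88.0 kcal/mol for the barrier in electronic energy above the minimum at the reactant end of the path at ωB97M-V/def2-TZVP//B3LYP-D3(BJ)/def2-SVP in the gas phase came out 36.1 kcal/mol too low. On the oxygen contact: the blind forecast of 1.90 Å for O8-C1 at the transition state came out 0.09 Å too short, which counts as a hit. On the nitrogen contact: the forecast of 2.05 Å for C6-N9 came out 0.53 Å too short. On where the saddle point lies: the blind forecast that the transition state would be late holds: this is a late transition state.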